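Which groups sit on the reacting atoms of `O=[N+]([O-])c1ccc([C:4]#[N+:5][CH2-:2])cc1.c1coc([C:1]#[CH:3])c1>>O=[N+]([O-])c1ccc([C:4]2=[N:5][CH2:2][CH:3]=[C:1]2c2ccco2)cc1`?

In the ylide, C4 carries a phenyl ring with a nitro group in the para position and is joined by a triple bond to N5, which bears a formal positive charge. N5 also carries C2, a methylene end with a formal negative charge. In the alkyne, C1 carries a furan ring, attached through the ring carbon next to the oxygen, and C3 is the terminal carbon with one hydrogen.

As drawn, from left to right, this step is a 1,3-dipolar cycloaddition of a nitrile ylide to an alkyne.

Which end of the ylide meets which end of the alkyne? C4, the carbon with the nitrophenyl group, meets C1, the carbon with the furan ring, and C4-C1 forms. The methylene end C2 meets the terminal carbon C3, and C2-C3 forms.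

What becomes of the multiple bonds? C1-C3, a triple bond in the alkyne, is drawn as a double bond in the product. The carbon-nitrogen triple bond of the ylide is also drawn as a double bond there, and both formal charges are gone.

What is new in the product? It holds a new five-membered ring of four carbons and one nitrogen. In this ring, C4 bears the nitrophenyl group, C1 bears the furan ring, C3 bears one hydrogen and C2 bears two.

Both barriers are electronic energies in the gas phase, counted from the separated molecules, on geometries from B3LYP-D3(BJ)/def2-SVP.

-10.4 kcal/mol: by so much this step's barrier moves from B3LYP/def2-SVP, 12.5 kcal/mol, to B3LYP-D3(BJ)/def2-SVP, 2.1 kcal/mol.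

Over 143 steps of the class, computed alike, that change has a median of -6.3 kcal/mol; its middle eight tenths run from -9.1 kcal/mol to -5.2 kcal/mol: this step lies under the lower end of that span.

For a next step of this class computed alike, add the class's median to its barrier at B3LYP/def2-SVP and allow 2.8 kcal/mol either way for the barrier at B3LYP-D3(BJ)/def2-SVP: of the steps counted, eight of ten or more bear that out.

With nothing added this step's barriers at B3LYP/def2-SVP and at B3LYP-D3(BJ)/def2-SVP lie 10.4 kcal/mol apart; adding the median gives 6.2 kcal/mol and leaves 4.1 kcal/mol: outside the allowance.

This step is itself among the 143 steps counted.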